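The bonds to be made and broken, called by their atom labels, are read from the reaction as drawn: `C[Si](C)(C)C[CH2:2][CH2:8][S@:1](C)=[O:4]>>C[S:1][OH:4].C[Si](C)(C)C[CH:2]=[CH2:8]`. The step drawn here, read from left to right, is a sulfoxide syn elimination. On the left stands a single neutral molecule, a sulfoxide whose sulfur S1 carries three partners: a methyl group, the oxygen O4, drawn with a double bond, and the methylene carbon C8. S1 is drawn as a stereocentre with a defined configuration. C8 bears two hydrogens and links S1 to C2, a second methylene carbon. One of the two hydrogens on C2 is named H2. The remaining substituent on C2 is a further methylene group, which carries a trimethylsilyl group, so an unbranched chain of three carbons separates silicon from S1. The silicon atom and its methyl groups are outside the labelled set, and none of their bonds appears among the changes. Five bonds change. H2-O4 forms, and it is the one new bond between atoms that were apart. H2-C2 breaks, C8-S1 breaks, C2-C8 rises to a double bond, and S1-O4 drops to a single bond. O4 and H2 start in the same molecule, so the hydrogen passes within it, and the one reactant separates into two neutral products. The sulfur product has S1 bearing its methyl group and a single bond to O4, which now bears the former H2, and S1 is no longer a stereocentre. The other product is a terminal alkene, with C2 bearing one hydrogen and the trimethylsilylmethyl group, and C8 a methylene end.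

The geometries come from B3LYP-D3(BJ)/def2-SVP; the barriers, electronic energies in the gas phase, count from the reactant at its lowest located minimum. +5.4 kcal/mol: by so much this step's barrier moves from B3LYP-D3(BJ)/def2-SVP, 25.0 kcal/mol, to B3LYP-D3(BJ)/def2-TZVP, 30.4 kcal/mol. The 60 steps of its class computed alike show +6.5 kcal/mol in the median for that change, eight of ten between +5.7 kcal/mol and +7.4 kcal/mol: this step lies under the lower end of that span. In eight of ten or more of these steps the class's median, added to the barrier at B3LYP-D3(BJ)/def2-SVP, gave the barrier at B3LYP-D3(BJ)/def2-TZVP to within 0.9 kcal/mol: on a next step of the class computed alike allow for that much. On this step itself 25.0 kcal/mol with the median added gives 31.5 kcal/mol, 1.1 kcal/mol from the 30.4 kcal/mol at B3LYP-D3(BJ)/def2-TZVP: outside that allowance; with nothing added the two barriers lie 5.4 kcal/mol apart; this step is one of the 60 steps counted.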